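Notes to self on a pair of vinyl ether rearrangements that differ in one group. Reading off the drawn structures: in `c1ccc([C@@H:1]([O:3][CH:4]=[CH2:2])[CH:9]=[CH2:7])cc1` the carbon C1 carries the ether oxygen O3, the vinyl arm that starts at C9, and a phenyl ring. In `C=C[C@@H:1]([O:3][CH:4]=[CH2:2])[CH:9]=[CH2:7]` the phenyl ring is swapped for another vinyl group, and nothing else is touched. The varied group sits directly on C1, an atom that gives up a bond in the step.

The step as drawn, for the phenyl case: `c1ccc([C@@H:1]([O:3][CH:4]=[CH2:2])[CH:9]=[CH2:7])cc1>>c1ccc(/[CH:1]=[CH:9]/[CH2:7][CH2:2][CH:4]=[O:3])cc1`. O3-C1 breaks. C2-C7 forms between the two methylene ends. C4-O3 rises to a double bond, which gives the aldehyde. C1-C9 rises to a double bond, and this new alkene is attached to the varied group in the product. C2-C4 drops to a single bond, and C9-C7 drops to a single bond. The six reacting atoms form a ring at the transition state, and the shape is a chair for both members.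

Questions to keep open while reading on. What does the swap on C1 do to the barrier? Does the breaking bond at C1 respond, or the forming bond at the other side of the ring? Where does each step end in energy?

Convention for the energies: what follows is electronic energy at M06-2X/def2-TZVP on geometries from B3LYP-D3(BJ)/def2-SVP in the gas phase wherever nothing else is named, with each barrier counted from the reactant at its lowest located minimum. At this level of theory, the barrier of the vinyl member lies 1.1 kcal/mol below that of the phenyl member.

Now the transition states, one bond at a time. A note on terms: by bond order is meant the Wiberg bond order in the IAO basis, at B3LYP-D3(BJ)/def2-SVP. The group stands on C1. O3-C1 is the bond to ask about at the start, and C2-C7 comes next. For several of these quantities the calculation gives one answer: the two members are about the same in the O3-C1 distance, the share of its change in bond order that C2-C7 has made and the share of its change in bond order that O3-C1 has made, all at the transition state. Within each member, at the transition state of the phenyl member, O3-C1 is further along than C2-C7, and at the transition state of the vinyl member, C2-C7 is less advanced than O3-C1.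

What does differ is the length of the forming bond: at this level, C2-C7 at the transition state of the vinyl member, 2.54 Å, is longer than that bond at the transition state of the phenyl member, 2.50 Å.

How is each saddle point placed along its path? The calculation finds that the transition state of the phenyl member is central, while the transition state of the vinyl member is early.

Where does each step end? The products are `O=CCC/C=C/c1ccccc1` and `C=C/C=C/CCC=O`, and at this level the reaction energy in electronic energy between the separate, relaxed molecules of the two sides at M06-2X/def2-TZVP//B3LYP-D3(BJ)/def2-SVP in the gas phase for the phenyl member, -18.1 kcal/mol, is higher than that for the vinyl member, -20.6 kcal/mol.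

One more check, the barriers as the geometry's own level gives them: the barrier in electronic energy above the reactant at its lowest located minimum at B3LYP-D3(BJ)/def2-SVP in the gas phase for the vinyl member, 23.1 kcal/mol, is lower than that for the phenyl member, 24.5 kcal/mol.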